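How close can someone come to the barrier and the transition state of this step by reading the structures alone?

Let us begin with what a forecaster would have in hand: the two structures, the bonds that change, the level, the medium and the question asked, and no number from the calculation at all. The reaction as drawn is `Fc1ccc([N:9]=[N+:1]=[N-:2])cc1.CCCC[C:5]#[CH:3]>>CCCC[c:5]1[n:9](-c2ccc(F)cc2)[n:1][n:2][cH:3]1`. As drawn, from left to right, this step is a 1,3-dipolar cycloaddition of an azide to an alkyne. Partner A is `[N-:2]=[N+:1]=[N:9]c1ccc(F)cc1`, which bears N1, N2 and N9, and partner B is `[CH:3]#[C:5]CCCC`, which bears C3 and C5.

Read the drawing from the left. The azide chain runs from N9 through N1 to N2, and N9 carries the fluorophenyl ring. The triple bond of the alkyne joins C5 and C3; C5 carries the butyl chain and C3 carries a hydrogen. In the product N9 is bonded to C5 and N2 is bonded to C3, so a ring of five atoms closes, with N1 in it. The two bonds that form are N9-C5 and N2-C3.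

From there the forecaster reasoned about the electronic push and judged it weak on both partners. It reasoned that the fluorophenyl group on N9 would leave the dipole almost unchanged and that the butyl chain on C5 would donate only a little. The forecaster assumed that partner B had no activating group. It therefore expected a slow step and guessed one figure for the barrier in enthalpy above the complex of the two partners. It also expected a strongly exothermic step, and it reasoned that such a step should have an early transition state with both forming bonds still long. The forecaster mistook N2 for the more nucleophilic end, which in an azide is the substituted nitrogen, and thought C3 the more accessible carbon. It expected N2-C3 to be somewhat shorter and the contact N9-C5 between the two substituted atoms to stay longer. The forecaster guessed a length for each.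

Now let us go through the calculation one item at a time, beginning with the geometry. The path has a single stage. Its saddle point has a single imaginary frequency of 408i cm-1, and the reacting atoms N9, N1, N2, C3 and C5 form a ring of five atoms there.

Take the contact between the two substituted atoms. The optimised structure has N9-C5 measuring 2.28 Å at the transition state. The forecast of 2.32 Å for N9-C5 turned out 0.04 Å too long, which counts as a hit. The other forming bond, at the bare end of the azide chain, appears as N2-C3 measuring 2.10 Å. The forecast of 2.20 Å for N2-C3 turned out 0.10 Å too long, which counts as a hit. For scale, the finished ring has N9-C5 measuring 1.37 Å at the product end of the path and N2-C3 measuring 1.36 Å.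

How far have these bonds come on the way to the product? For this question, bond orders are Wiberg bond orders in the IAO basis and charges are IAO charges, at B3LYP-D3(BJ)/def2-SVP. The forming bonds carry an N9-C5 bond order of 0.24 at the transition state and an N2-C3 bond order of 0.34. The bonds already present in the partners show an N9-N1 bond order of 1.41, an N1-N2 bond order of 2.11 and a C5-C3 bond order of 2.52. The motion across the saddle point can be split up as well: N9-C5 makes up 29% of the stretching of the two forming bonds in the imaginary mode, and N2-C3 makes up 71% of the stretching of the two forming bonds in the imaginary mode. Measured against the product, N9-C5 has covered 19% of the way to its product bond order at the transition state, and N2-C3 has covered 25% of the way to its product bond order. The two forming bonds have made 22% of their change in bond order on average. The blind forecast that the transition state would be early holds: this is an early transition state.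

That leaves the energies, and you need to know how they are counted. Unless something else is named, barriers are counted from the complex of the two partners and given in enthalpy, in the gas phase, at ωB97M-V/def2-TZVP//B3LYP-D3(BJ)/def2-SVP. The step as a whole comes to a reaction energy of -63.5 kcal/mol between the minima at the two ends of the path, in enthalpy at ωB97M-V/def2-TZVP//B3LYP-D3(BJ)/def2-SVP in the gas phase.

Next, look at the orbitals. Partner A has the HOMO of partner A at -6.4 eV at B3LYP-D3(BJ)/def2-SVP and the LUMO of partner A at -1.2 eV at B3LYP-D3(BJ)/def2-SVP. Partner B has the HOMO of partner B at -7.3 eV at B3LYP-D3(BJ)/def2-SVP and the LUMO of partner B at 1.1 eV at B3LYP-D3(BJ)/def2-SVP. The gap from the HOMO of partner B to the LUMO of partner A at B3LYP-D3(BJ)/def2-SVP, 6.1 eV, is smaller than the gap from the HOMO of partner A to the LUMO of partner B at B3LYP-D3(BJ)/def2-SVP, 7.5 eV.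

How much energy does it take to reach the saddle point? Both molecules have to change shape for the ring to close. The electronic distortion energy of partner A at B3LYP-D3(BJ)/def2-SVP in the gas phase, 19.5 kcal/mol, is larger than that of partner B, 8.1 kcal/mol. Opposite these costs the calculation sets an electronic interaction energy of -13.7 kcal/mol between the two distorted partners at the transition state at B3LYP-D3(BJ)/def2-SVP in the gas phase.

Last comes the height of the climb. With the saddle point and the minima on both sides kept as optimised at B3LYP-D3(BJ)/def2-SVP, the barrier in enthalpy above the complex of the two partners in the gas phase comes to 19.1 kcal/mol at B3LYP-D3(BJ)/def2-SVP, 24.9 kcal/mol at M06-2X/6-311+G(d,p), 24.2 kcal/mol at ωB97X-D/6-311+G(d,p), 25.4 kcal/mol at ωB97X-D/def2-TZVP and 23.8 kcal/mol at ωB97M-V/def2-TZVP. The blind forecast of 23.0 kcal/mol for the barrier in enthalpy above the complex of the two partners at ωB97M-V/def2-TZVP//B3LYP-D3(BJ)/def2-SVP in the gas phase turned out 0.8 kcal/mol too low, which counts as a hit.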